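`[F:4][C:9][F:1].O=[N+]([O-])c1ccc([C:7]#[C:8]c2ccccc2)cc1`

Which bonds have to be made and which broken at C7, C8 and C9 in `[F:4][C:9][F:1].O=[N+]([O-])c1ccc([C:7]#[C:8]c2ccccc2)cc1>>O=[N+]([O-])c1ccc([C:7]2=[C:8](c3ccccc3)[C@:9]2([F:4])[F:1])cc1`?

As drawn, from left to right, this step is an addition of a singlet carbene to an alkyne (a cyclopropene forms).

Let us read it slowly from the drawing. The bonds to make are C9-C7 and C9-C8, two new carbon-carbon bonds, and both start from the same atom, C9. Nothing leaves in this step: every atom on the left stands again on the right, and no bond breaks as drawn. A third bond changes as well. C7-C8 is the triple bond of the alkyne, and it drops to a double bond.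

Now take the partners one at a time. The carbene `[F:4][C:9][F:1]` is a single carbon, C9, carrying the two fluorines F4 and F1 and nothing else: two bonds at C9, no hydrogen, no formal charge. The alkyne `O=[N+]([O-])c1ccc([C:7]#[C:8]c2ccccc2)cc1` has an aryl group on each end. C7 bears a benzene ring with a nitro group in the para position, and C8 bears a plain phenyl ring. Neither alkyne carbon carries a hydrogen, and each has two neighbours: the other alkyne carbon and one ring carbon. The nitrogen of the nitro group is drawn with a plus charge and one of its oxygens with a minus charge, and the molecule as a whole is neutral.

What is new in the product `O=[N+]([O-])c1ccc([C:7]2=[C:8](c3ccccc3)[C:9]2([F:4])[F:1])cc1` is a three-membered ring of C7, C8 and C9, a cyclopropene with its double bond between C7 and C8. C9 now bears four bonds, two to the ring carbons and two to fluorine, while C7 and C8 each keep their aryl group.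

Geometries from B3LYP-D3(BJ)/def2-SVP; on them electronic energies in the gas phase, barriers from the complex of the two partners. The two molecules first bind to a complex that lies 4.6 kcal/mol below them at B3LYP-D3(BJ)/def2-SVP; from the separated molecules the saddle point stands at 1.6 kcal/mol: the barriers here count from the complex, where the climb starts. Keep basis-set superposition in mind: with a double-zeta basis, partners that sit close use each other's basis functions, so the complex and the saddle point both come out a few kcal/mol too low relative to the separated molecules. At B3LYP-D3(BJ)/def2-SVP this step's barrier is 6.2 kcal/mol, at B3LYP-D3(BJ)/def2-TZVP 6.5 kcal/mol: a move by +0.3 kcal/mol. The class's own record, 111 steps computed alike: a median move of +0.6 kcal/mol, eight of ten from 0.0 kcal/mol to +1.1 kcal/mol: this step lies inside that span. The barrier at B3LYP-D3(BJ)/def2-SVP with the class's median added came within 0.6 kcal/mol of the barrier at B3LYP-D3(BJ)/def2-TZVP in eight of ten or more of these steps: allow for as much on a next step of the class. For this step the sum is 6.8 kcal/mol and the barrier at B3LYP-D3(BJ)/def2-TZVP 6.5 kcal/mol: 0.3 kcal/mol apart, within the allowance; with nothing added the two barriers lie 0.3 kcal/mol apart; this step is one of the 111 steps counted.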